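Look at the structures before anything else: `O=[N+]([O-])c1ccc(C[C:1]#[CH:2])cc1.C[BH:3]C>>C[B:3](C)/[CH:2]=[CH:1]/Cc1ccc([N+](=O)[O-])cc1`. On the left you have a terminal alkyne. C2 carries a single hydrogen, and C1 carries a methylene group, which leads on to a benzene ring with a nitro group para to that methylene. Neither alkyne carbon bears the ring directly. In the other molecule, B3 holds two methyl groups and H3, and nothing else. What has to change on the way to the right-hand side? C2-B3 forms, C1-H3 forms, B3-H3 breaks, and C2-C1 drops to a double bond. As drawn, from left to right, this step is a hydroboration of an alkyne by a free monomeric borane, boron and hydrogen adding to one side over four centres.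

Now the questions for today. How high is the barrier of this step? Is that one number, or several? What happens to it when you change the place you count from, or the kind of energy you count in? And where does the step end up?

You need a convention before any value means anything: unless something else is named, barriers are counted from the separated molecules and given in electronic energy, in the gas phase, at ωB97M-V/def2-TZVP//B3LYP-D3(BJ)/def2-SVP. On that count, the step has a 1.9 kcal/mol barrier above the separated molecules, in electronic energy at ωB97M-V/def2-TZVP//B3LYP-D3(BJ)/def2-SVP in the gas phase.

What happens when you move the zero? The same saddle point then carries a 6.5 kcal/mol barrier above the complex of the two partners, in electronic energy at ωB97M-V/def2-TZVP//B3LYP-D3(BJ)/def2-SVP in the gas phase.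

Now for the other switch. Take zero-point energy as the next term, and you have a 3.9 kcal/mol barrier above the separated molecules, in electronic energy with zero-point energy at ωB97M-V/def2-TZVP//B3LYP-D3(BJ)/def2-SVP in the gas phase. What about enthalpy? The calculation has a 3.0 kcal/mol barrier above the separated molecules, in enthalpy at ωB97M-V/def2-TZVP//B3LYP-D3(BJ)/def2-SVP in the gas phase. And free energy? Here you meet a 15.7 kcal/mol barrier above the separated molecules, in free energy (harmonic, 1 atm) at ωB97M-V/def2-TZVP//B3LYP-D3(BJ)/def2-SVP in the gas phase.

The soft vibrations get a treatment of their own. The scheme of low modes after Grimme gives each vibration an entropy between that of a harmonic oscillator and that of a free rotor, closer to the rotor the softer the vibration, and it leaves zero-point energy and enthalpy harmonic. With that scheme you read a 16.7 kcal/mol barrier above the separated molecules, in free energy (low modes after Grimme, 1 atm) at ωB97M-V/def2-TZVP//B3LYP-D3(BJ)/def2-SVP in the gas phase.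

The standard state is the last switch to throw. For the harmonic treatment, the step shows a 13.8 kcal/mol barrier above the separated molecules, in free energy (harmonic, 1 M) at ωB97M-V/def2-TZVP//B3LYP-D3(BJ)/def2-SVP in the gas phase. For the scheme after Grimme, it shows a 14.8 kcal/mol barrier above the separated molecules, in free energy (low modes after Grimme, 1 M) at ωB97M-V/def2-TZVP//B3LYP-D3(BJ)/def2-SVP in the gas phase.

Where does the step lead? It ends at `C[B:3](C)/[CH:2]=[CH:1]/Cc1ccc([N+](=O)[O-])cc1`, with B3 on C2 and the former H3 on C1. The step has a reaction energy that comes to -46.4 kcal/mol between the minima at the two ends of the path, in electronic energy at ωB97M-V/def2-TZVP//B3LYP-D3(BJ)/def2-SVP in the gas phase. The path shows a reaction energy that comes to -49.4 kcal/mol between the minima at the two ends of the path, in electronic energy at B3LYP-D3(BJ)/def2-SVP in the gas phase.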